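Question: what does the step `N#CC[C@H:2]1[CH:3]=[CH:7][CH2:1][O:9][S@@:8]1=O>>N#CC/[CH:2]=[CH:3]/[CH:7]=[CH2:1].O=[S:8]=[O:9]` change at its labelled atoms, and where does it stand in its class?

C2 carries a cyanomethyl group and one hydrogen beside its bond to S8, C1 is a methylene carbon bonded to O9, and S8 bears a doubly bonded oxygen as well as O9. The reactant `N#CC[C@H:2]1[CH:3]=[CH:7][CH2:1][O:9][S@@:8]1=O` is a six-membered ring running C2, C3, C7, C1, O9, S8, with C3 and C7 joined by the one ring double bond. As drawn, from left to right, this step is a retro-hetero-Diels-Alder loss of sulfur dioxide from a sultine to a diene.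

Two bonds break, C2-S8 and C1-O9, and no pair of atoms that stood apart in the reactant is joined on the product side. The ring opens into two molecules. In the carbon chain, C2-C3 rises to a double bond and C7-C1 rises to a double bond, and C3-C7 drops to a single bond. The product `[CH2:1]=[CH:7]/[CH:3]=[CH:2]/CC#N` is an open chain of C2, C3, C7 and C1 ending in a methylene carbon at C1; the cyanomethyl group stands on C2, trans to C7 across C2-C3 as drawn. The other product `O=[S:8]=[O:9]` holds S8 with two doubly bonded oxygens, and O9-S8 rises to a double bond. The stereocentres drawn at C2 and S8 are gone on the product side.

The energies are electronic, in the gas phase; one set of geometries, optimised at B3LYP-D3(BJ)/def2-SVP, serves both levels; a reaction energy is the difference between the separate, relaxed molecules of the two sides. This step's reaction energy is 5.5 kcal/mol at B3LYP/def2-SVP and 13.3 kcal/mol at B3LYP-D3(BJ)/def2-SVP; that is a shift of +7.8 kcal/mol. For this class (326 counted steps), the shift has a median of +7.7 kcal/mol, eight of ten from +6.0 kcal/mol to +8.9 kcal/mol; this step is among those counted and lies inside that span. As to a further step of the class, the estimate of the reaction energy at B3LYP-D3(BJ)/def2-SVP is the value at B3LYP/def2-SVP plus 7.7 kcal/mol, give or take 1.7 kcal/mol, as far as that span reaches from the median; what the margin covers is the shift's spread among the counted steps, not the error of either level. Applied to this step, the rule turns 5.5 kcal/mol into 13.2 kcal/mol (plus 7.7 kcal/mol); the calculation at B3LYP-D3(BJ)/def2-SVP has 13.3 kcal/mol; the difference, 0.1 kcal/mol, is inside the margin. A basis as small as def2-SVP describes oxidised sulfur poorly. With the geometries unchanged, a better level, ωB97M-V/def2-TZVP, gives this step a reaction energy of +6.8 kcal/mol.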